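Let us take this case from the side of somebody who had no computer. What could the forecaster see? The two reactants, `C[N:7]=[CH2:9]` and `[H]/N=[C:6](\C)[NH2:4]`, the two products, `[H]/[N:4]=[N+:7](/C)[CH2-:9]` and `[H]/N=[CH:6]\C`, and which bonds change. What was hidden? Every number of the calculation.

Read the drawings yourself. In the reactants N4 is bonded to C6 and carries H4, and N7 is double-bonded to C9. In the products N4 is bonded to N7, and the former H4 is bonded to C6. So N7-N4 forms, C6-H4 forms, N4-H4 breaks and C6-N4 breaks. In the product that holds N4, N7 carries a formal positive charge and C9 a formal negative one.

How did the reasoning go? The forecaster reasoned that the product side would be costly on several counts. It thought that the amidine carbon would give up the stabilisation of its two nitrogen neighbours. The forecaster pictured a charge-separated product whose methylene carbon, it mistakenly thought, should have nothing to spread its negative charge over; in fact resonance spreads that charge onto N4. It reasoned that handing a hydrogen from nitrogen to carbon should cost energy as well. The forecaster argued that the absence of any solvent would add to the price of the developing charges. From a costly step the forecaster inferred that the barrier should be high and that the transition state should look like the products. It expected the nitrogen-nitrogen contact to be close to a finished bond, and it expected the hydrogen to stand near C6.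

Now the geometry. The saddle point shows lengths of 2.01 Å for N7-N4 and 1.22 Å for C6-H4 and 1.31 Å for N4-H4 and 2.12 Å for C6-N4 at the transition state. To say how far the bonds have changed you need a convention: charges are IAO charges and bond orders are Wiberg bond orders in the IAO basis, at B3LYP-D3(BJ)/def2-SVP on the data set's geometries. For the two forming bonds, the bond order of C6-H4 at the transition state, 0.53, is larger than that of N7-N4, 0.35. For the two breaking bonds, the bond order of N4-H4 at the transition state, 0.39, and that of C6-N4, 0.38, are about the same. How far has each forming bond come? N7-N4 has made 25% of its change in bond order at the transition state, and C6-H4 has made 57% of its change in bond order. For the breaking pair, N4-H4 has made 56% of its change in bond order, and C6-N4 has made 67% of its change in bond order. Over the whole set, the four forming and breaking bonds have made 51% of their change in bond order on average. And the bond to C9? The calculation gives a C9-N7 bond order of 1.95. Where do the charges lie? The calculation gives N4 with a charge of -0.61 e and N7 with a charge of -0.09 e.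

Now you need energies, and a word on how they are counted: the level is B3LYP-D3/TZVP in the gas phase and the energies are given in electronic energy, unless something else is named; a barrier is counted from the separate reactants, each as the data set optimised it on its own. The energies are the RGD1 data set's own, at B3LYP-D3/TZVP; the set assigned the saddle point to this reaction with a trained classifier and reports no path followed from it at a DFT level; bond orders and charges are ours, at B3LYP-D3(BJ)/def2-SVP on the data set's geometries. How high is the climb? The calculation gives a barrier of 103.4 kcal/mol in electronic energy at B3LYP-D3/TZVP in the gas phase (above the separate reactants, each as the data set optimised it on its own). Between the two sides it gives a reaction energy of 47.4 kcal/mol in electronic energy at B3LYP-D3/TZVP in the gas phase (between the molecules of the two sides, each as the data set optimised it on its own). For the way back it gives a 56.0 kcal/mol reverse barrier in electronic energy at B3LYP-D3/TZVP in the gas phase (above the separate products, each as the data set optimised it on its own).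

That leaves the verdicts, item by item. On the height: the blind forecast of 78.0 kcal/mol for the barrier in electronic energy at B3LYP-D3/TZVP in the gas phase (above the separate reactants, each as the data set optimised it on its own) came out 25.4 kcal/mol too low. On the nitrogen-nitrogen distance: the blind forecast of 1.55 Å for N7-N4 at the transition state came out 0.46 Å too short. On the distance from the hydrogen to its new carbon: the forecast of 1.30 Å for C6-H4 came out 0.08 Å too long, which counts as a hit. On the look of the saddle point: the blind forecast that the transition state would be late does not hold: the saddle point is central.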